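A: Here is the phenoxide step as drawn: `c1cc([C@@H]2C(c3nc4c([c:3]([Cl:7])ccc4)n3C)=C(C)Nc3n2ncc3)cc(Cl)c1Cl.c1[c:2](cccc1)[O-:4]>>C1(=C([C@@H](c2cc(c(cc2)Cl)Cl)n2c(ccn2)N1)c1nc2c([c:3]([O:4][c:2]3ccccc3)ccc2)n1C)C.[Cl-:7]`. C3 is a ring carbon of the fused ring system and bears Cl7. One neighbour of C3 is a ring carbon with a hydrogen; the other is the ring-fusion carbon that bears the methylated ring nitrogen. O4 carries the negative charge and sits on C2 of a phenyl ring. Each step is an attack by an anion at an aromatic carbon that bears a halogen.

B: And the other partner?

A: The isopropoxide, `[O-:4]C(C)C`, meets the same substrate, `CC1Nc2n([C@@H](C=1c1nc3ccc[c:3]([Cl:7])c3n1C)c1ccc(Cl)c(c1)Cl)ncc2`. Its O4 sits on a saturated carbon that bears two methyl groups. In both reactions C3-O4 forms and C3-Cl7 breaks.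

B: The one change is the group on O4: phenyl in one member, isopropyl in the other. C3 and Cl7 belong to the substrate, common to both. Of the reacting atoms, O4 is the one that carries the changed group. That leaves three questions. How high is the barrier for each partner? How long are the two bonds at each transition state? Where does each reaction come out?

A: For the energies, gas-phase electronic energy is meant, counted from the two partners' complex. Both geometries and energies were computed with OrbMol v2, which is a neural network potential. In the calculation, from the isopropoxide member to the phenoxide member the barrier goes up by 17.8 kcal/mol, from 5.5 kcal/mol to 23.3 kcal/mol. One conformer and arrangement of the partners was followed, and a lower one may exist.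

B: The change sits on O4, the atom of the incoming partner. What is the length of the forming bond at each transition state?

A: In the optimised structures, C3-O4 at the transition state of the phenoxide member, 1.79 Å, is shorter than that bond at the transition state of the isopropoxide member, 1.97 Å.

B: Now the bond on the substrate side, between C3 and the departing chlorine. How long is C3-Cl7 at each transition state?

A: The calculation finds that C3-Cl7 at the transition state of the isopropoxide member, 1.78 Å, is shorter than that bond at the transition state of the phenoxide member, 1.83 Å.

B: And the two products, each beside chloride? How does each reaction come out in energy?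

A: As computed, the reaction energy from start to end of the path, the products staying together as one complex for the phenoxide member, -27.4 kcal/mol, is higher than that for the isopropoxide member, -62.6 kcal/mol. The potential approximates ωB97M-V with def2-TZVPD. One shift fitted to DFT on like steps lowered the energy of the saddle point by three tenths of a kcal/mol.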